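The starting structure, `N#C[C:2]1=[C:4](Oc2ccccc2)[C@H:7]2O[C@@H:9]1[CH:5]=[CH:1]2`, is a bicycle with two bridgehead carbons, C7 and C9, joined through one oxygen atom and through two carbon-carbon bridges. One bridge, C1 and C5, carries only hydrogen. The other, C2 and C4, holds all the substituents: a cyano group on C2 and a phenoxy group on C4. C4 is bonded to the bridgehead C7 and C2 to the bridgehead C9, while C1 is bonded to C7 and C5 to C9.

The fork lies in which bridge leaves, and in either direction two bonds break at the bridgeheads. The first direction is drawn as `N#C[C:2]1=[C:4](Oc2ccccc2)[C@H:7]2O[C@@H:9]1[CH:5]=[CH:1]2>>N#C[C:2]#[C:4]Oc1ccccc1.o1[cH:7][cH:1][cH:5][cH:9]1`. Here C7-C4 and C9-C2 break, C2-C4 rises to a triple bond, and C2 and C4 depart as `N#CC#COc1ccccc1`. C7-C1 and C5-C9 gain double-bond character, C1-C5 drops to a single bond, and the oxygen bridge ends up in the parent furan, `c1ccoc1`. The second direction is drawn as `N#C[C:2]1=[C:4](Oc2ccccc2)[C@@H:7]2O[C@H:9]1[CH:5]=[CH:1]2>>N#C[c:2]1[c:4](Oc2ccccc2)[cH:7]o[cH:9]1.[CH:1]#[CH:5]`. The reactant in this drawing is the mirror image of the one above, but either enantiomer can take either path. Now C7-C1 and C9-C5 break, C5-C1 rises to a triple bond, and C1 and C5 depart as `C#C`. C7-C4 and C2-C9 gain double-bond character, C4-C2 drops to a single bond, and what remains is `N#Cc1cocc1Oc1ccccc1`, a furan with the cyano and phenoxy groups on adjacent carbons.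

From these structures alone, the forecaster looked to the departing alkyne. It reasoned that a cyano group at one end and an aryloxy oxygen at the other would stabilise the developing triple bond by conjugation. It expected that stabilisation to be felt already at the transition state. The forecaster argued that bare acetylene would offer nothing of the kind. It thought that the gain from forming the furan ring would be shared equally by both directions. The forecaster judged that the two groups would act more effectively through a triple bond than on adjacent ring positions. The forecaster expected that loss of C2 and C4 would have the lower barrier.

The level is ωB97M-V/def2-TZVP//B3LYP-D3(BJ)/def2-SVP in the gas phase and the energies are given in electronic energy, unless something else is named; a barrier is counted from the reactant at its lowest located minimum. The blind forecast that the loss of more substituted bridge path would have the lower barrier does not hold: the barrier in electronic energy above the reactant at its lowest located minimum at ωB97M-V/def2-TZVP//B3LYP-D3(BJ)/def2-SVP in the gas phase on the loss of more substituted bridge path, 45.6 kcal/mol, and that on the loss of less substituted bridge path, 46.1 kcal/mol, are about the same. The barrier in electronic energy above the reactant at its lowest located minimum at ωB97M-V/def2-TZVP//B3LYP-D3(BJ)/def2-SVP in the gas phase of the loss of less substituted bridge path and that of the loss of more substituted bridge path lie 0.5 kcal/mol apart, which counts as about the same. The loss of more substituted bridge path and the loss of less substituted bridge path lie too close to name a winner.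

What remains is to compare the two saddle points themselves. The structure on the way to the parent furan shows 1.90 Å for C7-C4 and 2.56 Å for C9-C2 at the transition state of the loss of more substituted bridge path. At the transition state of the loss of more substituted bridge path, C9-C2 is further along than C7-C4. The structure on the way to acetylene shows 2.24 Å for C7-C1 and 2.13 Å for C9-C5 at the transition state of the loss of less substituted bridge path. By bond order is meant the Wiberg bond order in the IAO basis, at B3LYP-D3(BJ)/def2-SVP. How far have the breaking bonds come? The mean share of their change in bond order that the two breaking bonds have made at the transition state of the loss of more substituted bridge path, 63%, and that at the transition state of the loss of less substituted bridge path, 62%, are about the same. The transition state is late in both paths. A separate question concerns the balance between the two breaking bonds of each path: the synchronicity at the transition state of the loss of less substituted bridge path, 0.96, is larger than that at the transition state of the loss of more substituted bridge path, 0.77.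

Beyond the saddle points stand the separated fragments, and for these the reaction energy in electronic energy between the separate, relaxed molecules of the two sides at ωB97M-V/def2-TZVP//B3LYP-D3(BJ)/def2-SVP in the gas phase on the loss of less substituted bridge path, 24.0 kcal/mol, is lower than that on the loss of more substituted bridge path, 26.2 kcal/mol. On the method that supplied the geometries, the barrier in electronic energy above the reactant at its lowest located minimum at B3LYP-D3(BJ)/def2-SVP in the gas phase on the loss of more substituted bridge path, 35.3 kcal/mol, is lower than that on the loss of less substituted bridge path, 40.8 kcal/mol.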